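`C[C:8]#[N+:6][N-:7]c1ccc(F)cc1.N#CC[N:3]=[CH2:4]`

Before any energy is asked for, the drawings deserve a careful look. Both reactions use the same partner, `C[C:8]#[N+:6][N-:7]c1ccc(F)cc1`. In it, C8 carries a methyl group, N6 stands between C8 and N7 with a formal positive charge, and N7 carries the formal negative charge and the fluorophenyl ring. The other partner has a methylene end, C4, double-bonded to N3. In one reaction, `C[C:8]#[N+:6][N-:7]c1ccc(F)cc1.N#CC[N:3]=[CH2:4]>>C[C:8]1=[N:6][N:7](c2ccc(F)cc2)[CH2:4][N:3]1CC#N`, N3 bears a cyanomethyl group. In the other, `C[C:8]#[N+:6][N-:7]c1ccc(F)cc1.FC(F)(F)[N:3]=[CH2:4]>>C[C:8]1=[N:6][N:7](c2ccc(F)cc2)[CH2:4][N:3]1C(F)(F)F`, N3 bears a trifluoromethyl group.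

That group is the only thing that differs. It sits directly on an atom that gains a bond: C8-N3 forms at N3. C4, the neighbour of N3, is the carbon end of N7-C4, the second new bond. Two bonds form, N3-C4 drops to a single bond, C8-N6 drops from a triple to a double bond, and a five-membered ring closes.

What has to be known? How high is the barrier in each member? How long is each new bond at each transition state? How evenly do the two bonds develop? None of this can be read off the drawings.

Unless the sentence names something else, read every energy as electronic energy at ωB97M-V/def2-TZVP on geometries from B3LYP-D3(BJ)/def2-SVP in the gas phase and every barrier as measured from the separated molecules. For the barrier itself, going from the cyanomethyl member to the trifluoromethyl member lowers the barrier in electronic energy above the separated molecules at ωB97M-V/def2-TZVP//B3LYP-D3(BJ)/def2-SVP in the gas phase by 2.9 kcal/mol, from -0.8 kcal/mol to -3.7 kcal/mol. A barrier is one number, and it leaves open what happens at the two reacting ends.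

The bond on the substituted atom comes up for inspection now. How long is C8-N3 in each case? C8-N3 at the transition state of the trifluoromethyl member, 2.29 Å, is longer than that bond at the transition state of the cyanomethyl member, 2.16 Å. And what of the bond at the neighbouring carbon? N7-C4 at the transition state of the trifluoromethyl member, 2.19 Å, is shorter than that bond at the transition state of the cyanomethyl member, 2.31 Å. Within each member, how do the two new bonds compare? C8-N3 at the transition state of the cyanomethyl member, 2.16 Å, is shorter than N7-C4, 2.31 Å, and N7-C4 at the transition state of the trifluoromethyl member, 2.19 Å, is shorter than C8-N3, 2.29 Å.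

Lengths are one measure, and a careful reader wants a second. Bond orders are Wiberg bond orders in the IAO basis, at B3LYP-D3(BJ)/def2-SVP. How far have the two new bonds come, taken as a pair? The mean share of their change in bond order that the two forming bonds have made at the transition state of the cyanomethyl member, 24%, and that at the transition state of the trifluoromethyl member, 24%, are about the same. Do they share the change evenly? The synchronicity at the transition state of the cyanomethyl member, 0.97, is larger than that at the transition state of the trifluoromethyl member, 0.79. Bond by bond, C8-N3 and N7-C4 are about equally far along at the transition state of the cyanomethyl member. Where on the path does the saddle point lie? The transition state is early in both members.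

What remains is the end of the step, the ring `CC1=NN(c2ccc(F)cc2)CN1CC#N` and its counterpart `CC1=NN(c2ccc(F)cc2)CN1C(F)(F)F`. Here the calculation has the reaction energy in electronic energy between the separate, relaxed molecules of the two sides at ωB97M-V/def2-TZVP//B3LYP-D3(BJ)/def2-SVP in the gas phase for the cyanomethyl member, -66.3 kcal/mol, and that for the trifluoromethyl member, -65.7 kcal/mol, are about the same.

A second pair of energies comes from the method that built the geometries. The barrier in electronic energy above the separated molecules at B3LYP-D3(BJ)/def2-SVP in the gas phase for the cyanomethyl member, -4.2 kcal/mol, is higher than that for the trifluoromethyl member, -6.2 kcal/mol.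

Does the C8-N3 distance at the transition state go along with the barrier here?

In this pair the lower barrier in electronic energy above the separated molecules at ωB97M-V/def2-TZVP//B3LYP-D3(BJ)/def2-SVP in the gas phase goes with the longer C8-N3 distance at the transition state.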